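How much of the new ring already exists at the saddle point of this step?

The reaction as drawn is `COC[N:3]=[N+:1]=[N-:4].CC(C)N(C)[C:8]#[N:9]>>COC[n:3]1[n:1][n:4][n:9][c:8]1N(C)C(C)C`. The step drawn here, read from left to right, is a 1,3-dipolar cycloaddition of an organic azide to a cyano group. Partner A is `COC[N:3]=[N+:1]=[N-:4]`, which bears N1, N3 and N4, and partner B is `CC(C)N(C)[C:8]#[N:9]`, which bears C8 and N9.

Start with the drawn structures. N3 and N4 are the end atoms of the azide chain, with N1 between them, and C8 and N9 are the two atoms of the cyano group. Two bonds form, N3-C8 and N4-N9, and they close a ring of five atoms: N3, N1, N4, N9 and C8. N3 carries the methoxymethyl group, and C8 carries an amino nitrogen with its methyl and isopropyl groups. As drawn, N3-N1 and N1-N4 are double bonds in partner A, and C8-N9 is a triple bond in partner B.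

What lengths do the two forming bonds have at the saddle point? The optimised structure has lengths of 1.96 Å for N3-C8 and 2.11 Å for N4-N9 at the transition state. The path ends with N3-C8 measuring 1.37 Å at the product end of the path and N4-N9 measuring 1.36 Å.

How much bonding do those saddle-point distances carry? The bond orders are of Wiberg's kind, in the IAO basis and the charges are IAO charges, at B3LYP-D3(BJ)/def2-SVP. The bond order of N3-C8 at the transition state, 0.39, and that of N4-N9, 0.35, are about the same. Set against the product bonds, N3-C8 has covered 33% of the way to its product bond order at the transition state, and N4-N9 has covered 28% of the way to its product bond order. The structure carries a synchronicity of 0.91 at the transition state.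

And the three bonds drawn as multiple bonds? At the saddle point they stand at a bond order of 1.34 for N3-N1 at the transition state, a bond order of 2.18 for N1-N4 and a bond order of 2.33 for C8-N9.

Where between the two ends does this structure lie? The saddle point is early, and along the path the bonds change in one stage.

Which partner gives electrons on the way up? Partner A has given up 0.07 e of charge at the transition state, and partner B has taken up 0.07 e of charge at the transition state.

How high is the climb? What follows is electronic energy at ωB97M-V/def2-TZVP on geometries from B3LYP-D3(BJ)/def2-SVP in the gas phase, with each barrier counted from the separated molecules, wherever nothing else is named. In the calculation, the step has a barrier that comes to 24.4 kcal/mol above the separated molecules, in electronic energy at ωB97M-V/def2-TZVP//B3LYP-D3(BJ)/def2-SVP in the gas phase.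

What does it cost to bend each partner into its saddle-point shape? The electronic distortion energy of partner B at B3LYP-D3(BJ)/def2-SVP in the gas phase, 12.7 kcal/mol, is smaller than that of partner A, 24.2 kcal/mol. Once the attraction between the bent partners is included, the 24.2 kcal/mol of electronic energy to distort partner A, the 12.7 kcal/mol of electronic energy to distort partner B and the electronic interaction energy of -17.4 kcal/mol between them add up to the barrier of 19.5 kcal/mol in electronic energy above the separated molecules at B3LYP-D3(BJ)/def2-SVP in the gas phase.

Where does the step end? The closed ring lies at a -35.0 kcal/mol reaction energy between the separate, relaxed molecules of the two sides, in electronic energy at ωB97M-V/def2-TZVP//B3LYP-D3(BJ)/def2-SVP in the gas phase.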